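`CC(C)(C)[S-:9].C1CC[CH:7]([Br:5])C1`

S9-C7 is the bond to be made and C7-Br5 the bond to be broken in the step drawn as `CC(C)(C)[S-:9].C1CC[CH:7]([Br:5])C1>>CC(C)(C)[S:9][CH:7]1CCCC1.[Br-:5]`. Two species stand on the left. The anion `CC(C)(C)[S-:9]` carries its negative charge on S9, and S9 is joined to a quaternary carbon that bears three methyl groups. The other species, `[Br:5][CH:7]1CCCC1`, is a saturated ring with a bromine atom on it. The ring of `[Br:5][CH:7]1CCCC1` has five carbon atoms. C7 is the ring carbon that carries Br5, and it also carries one hydrogen and has two ring neighbours.

On the right, S9 is joined to C7 in `CC(C)(C)[S:9][CH:7]1CCCC1`, and Br5 stands alone as the anion `[Br-:5]`. S9 keeps its bond to the quaternary carbon on both sides as drawn. The negative charge stands on S9 on the left and on Br5 on the right. Both sides hold the same atoms, and each side carries one negative charge overall. The step drawn here, read from left to right, is a bimolecular nucleophilic substitution of an alkyl halide by an anion.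

Three matters stay open: the state of S9-C7 and C7-Br5 along the path, the place of the transition state, and its height. For these, energies and bond orders enter. The level is B3LYP-D3(BJ)/ma-def2-SVP (with p functions on hydrogen) in a conductor-like polarizable continuum model of acetonitrile and the energies are given in electronic energy, unless something else is named; a barrier is counted from the complex of the two partners; the geometries were optimised in that medium too. Bond orders are Wiberg bond orders in the IAO basis.

What lengths and bond orders do S9-C7 and C7-Br5 show near the start of the stretch in which they change? On the computed path, 3% into the stretch of the path in which the bonds change, the electronic energy at B3LYP-D3(BJ)/ma-def2-SVP (with p functions on hydrogen) in a conductor-like polarizable continuum model of acetonitrile stands at 5.9 kcal/mol above the complex of the two partners; S9-C7 is 3.26 Å long (bond order 0.04), C7-Br5 is 2.20 Å long (0.80).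

Where does the transition state lie? In the computed profile, the transition state lies at 32% of the stretch of the path in which the bonds change. Judged by how far the bond changes have come, the transition state is early. The path runs in one stage.

How high does the transition state stand above the complex of the two partners? The calculation finds a barrier of 10.6 kcal/mol in electronic energy above the complex of the two partners at B3LYP-D3(BJ)/ma-def2-SVP (with p functions on hydrogen) in a conductor-like polarizable continuum model of acetonitrile. Beside it stands a barrier of 15.5 kcal/mol in electronic energy above the complex of the two partners at ωB97M-V/def2-TZVP//B3LYP-D3(BJ)/ma-def2-SVP (with p functions on hydrogen) in a conductor-like polarizable continuum model of acetonitrile.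

And what lengths and bond orders do S9-C7 and C7-Br5 show on the far side of the transition state? The calculation shows that 49% into the stretch of the path in which the bonds change, the electronic energy at B3LYP-D3(BJ)/ma-def2-SVP (with p functions on hydrogen) in a conductor-like polarizable continuum model of acetonitrile stands at 8.1 kcal/mol above the complex of the two partners; S9-C7 is 2.75 Å long (bond order 0.47), C7-Br5 is 2.71 Å long (0.23). In the calculation, the point at 49% of that stretch is not the path's end: its energy stands 43.9 kcal/mol above the minimum at the product end of the path. The path as computed has a -35.8 kcal/mol reaction energy in electronic energy between the minima at the two ends of the path at B3LYP-D3(BJ)/ma-def2-SVP (with p functions on hydrogen) in a conductor-like polarizable continuum model of acetonitrile.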